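Looking at `CCC(=O)[N-:5][N+:6](C)=[CH2:7].C1CC1[C:2]#[CH:8]>>CCC(=O)[N:5]1[N:6](C)[CH2:7][C:2](C2CC2)=[CH:8]1`, which bonds change, and how far is the barrier of this step corrected?

Two bonds have to be made, C7-C2 and N5-C8, and none has to break. C7-N6 drops to a single bond, and C2-C8, triple in the alkyne, drops to a double bond. The step drawn here, read from left to right, is a 1,3-dipolar cycloaddition of an azomethine imine to an alkyne. In the azomethine imine, N5 carries the negative formal charge and a propanoyl group. N6 carries the positive formal charge and a methyl group, and it is double-bonded to C7, a methylene end. In the alkyne, C2 carries a cyclopropyl group and C8, the terminal carbon, carries one hydrogen. The new ring in the product has five members, N5, N6, C7, C2 and C8, and both formal charges are gone: N5 is now a neutral amide nitrogen, N6 a neutral amine nitrogen bearing its methyl group, C7 a methylene group bonded to N6 and C2, and C2 and C8 the two alkene carbons, bearing the cyclopropyl group and the hydrogen.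

Harmonic frequencies, geometries and energies all come from B3LYP-D3(BJ)/def2-SVP, gas phase; both barriers are heights above the separated molecules; throughout this class two molecules meet at the saddle point. At absolute zero the vibrations still hold energy, the zero-point energy; its change up to the saddle point corrects the electronic barrier. On this step a correction of +1.2 kcal/mol links the electronic barrier, 8.0 kcal/mol, to the barrier with zero-point energy, 9.2 kcal/mol. The corrections of 392 counted steps of the class have a median of +1.0 kcal/mol; four fifths lie from +0.7 kcal/mol to +1.4 kcal/mol; the step told here lies inside that range. Adding 1.0 kcal/mol to the electronic barrier of each of these steps gave the one with zero-point energy to within 0.4 kcal/mol in at least four cases in five: the margin to keep. For this step the sum is 9.0 kcal/mol, the computed barrier 9.2 kcal/mol: a gap of 0.2 kcal/mol, inside the margin.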